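`C[Se@@:7](=[O:9])[CH2:4]/[CH:1]=[CH:5]/c1ccccc1>>C[Se:7][O:9][C@@H:5](c1ccccc1)[CH:1]=[CH2:4]`

`CC(C)(C)/[CH:5]=[CH:1]/[CH2:4][Se@@:7](C)=[O:9]>>CC(C)(C)[C@H:5]([O:9][Se:7]C)[CH:1]=[CH2:4]`

The pair shown is made of two reactions of a single class: each time, from left to right as drawn, a [2,3]-sigmatropic rearrangement of an allylic sulfoxide or selenoxide (the Mislow-Evans type).

The single change between the two structures is the group on C5: a phenyl group in the phenyl member, a tert-butyl group in the tert-butyl member. On the left-hand side of each reaction stands an allylic selenoxide, in which Se7 carries a methyl group, a double bond to O9 and a single bond to the methylene carbon C4, while C4 is joined to C1 and C1 is double-bonded to C5. On the right-hand side stands an isomer in which O9 links Se7 to C5, and C5 is joined through C1 to a terminal methylene carbon, C4. The bond changes are the same in both members. The right-hand side has the new bond C5-O9, and C4-Se7 is gone. C1-C4 rises to a double bond, C5-C1 drops to a single bond, and Se7-O9 drops to a single bond. The varied group stands directly on C5, an atom whose bonds change, on each side: on the left-hand side C5 is an alkene carbon, and on the right-hand side it is a stereocentre bearing O9.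

Reactants and products keep the structures optimised at B3LYP-D3(BJ)/def2-SVP, where their harmonic frequencies are computed as well; lower means further towards the negative; at 1.0 kcal/mol or less apart, two reaction energies are too close to call; what is compared throughout is the reaction energy at B3LYP-D3(BJ)/def2-SVP in the gas phase; either member's reaction energy is a difference between the reactant and the product, each at its lowest located minimum: right-hand side less left-hand side; free energy is meant at 298.15 K, with each molecule as an ideal gas at 1 atm.

The reaction energies in electronic energy are -13.7 kcal/mol (the phenyl member) and -18.1 kcal/mol (the tert-butyl member); the tert-butyl member's reaction energy is the lower of the two, by 4.4 kcal/mol.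

In free energy, -13.3 kcal/mol is computed as the reaction energy of the phenyl member, -17.6 kcal/mol as that of the tert-butyl member: a difference of 4.3 kcal/mol, and the tert-butyl member lies lower.

The difference, the tert-butyl member's reaction energy less the phenyl member's, is what a formal exchange would cost or give: the tert-butyl member's reaction forwards together with the phenyl member's backwards.

Between electronic energy and free energy the shifts in reaction energy are +0.4 kcal/mol for the phenyl member, +0.5 kcal/mol for the tert-butyl member; the difference was -4.4 kcal/mol and becomes -4.3 kcal/mol: a change of 0.1 kcal/mol.

For this class the count runs over 66 pairs, which draw on 59 reactions: the median shift of a reaction energy is 0.5 kcal/mol in size, the median change of a difference 0.5 kcal/mol; eight in ten differences change by 0.9 kcal/mol or less; ranking is possible in electronic energy for 39 pairs: in free energy the ranking comes out the same in 33, opposite in none, too close to call in 6; the pairs counted for the class include this pair.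

For one more pair from the class, estimate the difference in free energy by the one in electronic energy; eight times out of ten the two lie within 0.9 kcal/mol; the lower member stays the lower in 33 of 39 pairs that can be ranked; for a single reaction energy the median shift, 0.5 kcal/mol, is not above the 0.5 kcal/mol by which a difference changes; whether the harmonic treatment is right in itself, these counts do not say.

In this pair the difference changes by 0.1 kcal/mol, within the rule's 0.9 kcal/mol; in electronic energy as in free energy, the lower reaction energy belongs to the tert-butyl member.

How often such an estimate holds was counted on some computed cases of the class; for further cases it may hold less often.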